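`C[c:11]1[n:6][n:5][cH:3][n:8][n:2]1.COC[C:1]#[CH:4]`

Which bonds have to be made and which broken among C11, C3, C1 and C4 can be read from the drawing: `C[c:11]1[n:6][n:5][cH:3][n:8][n:2]1.COC[C:1]#[CH:4]>>COC[C:1]1=[CH:4][C@H:3]2[N:5]=[N:6][C@:11]1(C)[N:2]=[N:8]2`. The step drawn here, read from left to right, is a Diels-Alder reaction of an azine with an alkyne. The azine `C[c:11]1[n:6][n:5][cH:3][n:8][n:2]1` is a six-membered ring of four nitrogens and two carbons, in the order C11, N6, N5, C3, N8, N2. C11 carries a methyl group and C3 a hydrogen. The alkyne `[CH:4]#[C:1]COC` has its triple bond between C1 and C4. C4 is the end carbon and carries a hydrogen, and C1 carries a methoxymethyl group. The product `COC[C:1]1=[CH:4][C@H:3]2[N:5]=[N:6][C@:11]1(C)[N:2]=[N:8]2` is a bicycle with C3 and C11 as bridgeheads, joined by three bridges of two atoms each: N5 and N6, N8 and N2, C4 and C1. New on the product side are C11-C1 and C3-C4, both carbon-carbon single bonds. No pair of bonded atoms comes apart. C1-C4, a triple bond in the alkyne, is a double bond in the product. N2-N8 rises to a double bond, and so does N6-N5. C11-N2, C11-N6, N5-C3 and N8-C3 each drop to a single bond. In the product C11 is bonded to the methyl carbon, C1, N2 and N6, and C3 to its hydrogen, C4, N5 and N8. The energies are electronic, in the gas phase; reaction energies are differences between the separate, relaxed molecules of the two sides; one set of geometries, optimised at B3LYP-D3(BJ)/def2-SVP, serves both levels. From B3LYP/def2-SVP to B3LYP-D3(BJ)/def2-SVP this step's reaction energy goes from -33.8 kcal/mol to -43.2 kcal/mol: a shift of -9.4 kcal/mol. Among the 182 steps counted for this class, the shift has a median of -8.8 kcal/mol, eight of ten from -11.0 kcal/mol to -6.9 kcal/mol; among those counted, this step lies inside that span. As to a further step of the class, the class's rule gives that step's reaction energy at B3LYP-D3(BJ)/def2-SVP as the one at B3LYP/def2-SVP less 8.8 kcal/mol; 2.2 kcal/mol is the margin (how far that span reaches from its median); it is the shift's spread that the margin measures: how near either level comes to the true value is another matter. Worked on this step, -33.8 kcal/mol less 8.8 kcal/mol makes -42.6 kcal/mol, where B3LYP-D3(BJ)/def2-SVP gives -43.2 kcal/mol, 0.6 kcal/mol away, inside the margin; without the median shift the two values lie 9.4 kcal/mol apart.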